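Take the two molecules as drawn. In the azide `O=[N+]([O-])c1ccc([N:2]=[N+:8]=[N-:6])cc1`, N2 carries a ring that bears a nitro group, N8 is the middle nitrogen, and N6 is the terminal nitrogen with nothing on it. In the alkene `N#C[C:4](C#N)=[CH2:9]`, C4 carries two cyano groups and C9 is a methylene end.

What can these two do? Each end of the azide can bond to either end of the alkene, and two bonds form whichever way you join them. The path names tell you where the substituted carbon, C4, ends up. On the substituted carbon at substituted nitrogen path, drawn as `O=[N+]([O-])c1ccc([N:2]=[N+:8]=[N-:6])cc1.N#C[C:4](C#N)=[CH2:9]>>N#C[C:4]1(C#N)[N:2](c2ccc([N+](=O)[O-])cc2)[N:8]=[N:6][CH2:9]1`, N2-C4 forms and N6-C9 forms, giving `N#CC1(C#N)CN=NN1c1ccc([N+](=O)[O-])cc1`. On the substituted carbon at terminal nitrogen path, drawn as `O=[N+]([O-])c1ccc([N:2]=[N+:8]=[N-:6])cc1.N#C[C:4](C#N)=[CH2:9]>>N#C[C:4]1(C#N)[N:6]=[N:8][N:2](c2ccc([N+](=O)[O-])cc2)[CH2:9]1`, N2-C9 forms and N6-C4 forms, giving `N#C[C:4]1(C#N)[CH2:9][N:2](c2ccc([N+](=O)[O-])cc2)[N:8]=[N:6]1`. In both, C4-C9 and N2-N8 drop to single bonds. Each product holds a ring of five atoms.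

What would you expect from these structures alone? The forecaster reasoned that the filled orbital of the azide would meet the low-lying empty orbital of the alkene. It reasoned that the filled orbital would be weighted on N2 and that N6 would be the electrophilic end. The forecaster thought that the cyano groups would make C9 the site a nucleophile attacks and that negative charge would be left on C4. N2 should therefore pair with C9, and N6 should pair with C4. The forecaster argued that the rival pairing would place C4 next to the aryl ring and that its attack would be electronically mismatched. The forecaster judged that the nitro group would temper this preference. The forecaster expected that the substituted carbon at terminal nitrogen path would have the lower barrier, and it guessed a figure for the gap.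

Unless something else is named, barriers are counted from the separated molecules and given in electronic energy, in the gas phase, at ωB97M-V/def2-TZVP//B3LYP-D3(BJ)/def2-SVP. On the order of the two barriers, the blind forecast that the substituted carbon at terminal nitrogen path would have the lower barrier holds: the barrier in electronic energy above the separated molecules at ωB97M-V/def2-TZVP//B3LYP-D3(BJ)/def2-SVP in the gas phase on the substituted carbon at terminal nitrogen path, 17.6 kcal/mol, is lower than that on the substituted carbon at substituted nitrogen path, 19.5 kcal/mol. The blind forecast of 4.0 kcal/mol for the gap by which the substituted carbon at terminal nitrogen path would lie below the other, both barriers taken in electronic energy above the separated molecules at ωB97M-V/def2-TZVP//B3LYP-D3(BJ)/def2-SVP in the gas phase, came out 2.1 kcal/mol too large.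

In the calculation, the substituted carbon at terminal nitrogen path is favoured over the substituted carbon at substituted nitrogen path, of the paths computed, and the barrier in electronic energy above the separated molecules at ωB97M-V/def2-TZVP//B3LYP-D3(BJ)/def2-SVP in the gas phase of the substituted carbon at terminal nitrogen path lies 1.9 kcal/mol below that of the substituted carbon at substituted nitrogen path. Treat that verdict with care: only some of the levels tried name the same path. Look at the level used for the geometries as well. The barrier in electronic energy above the separated molecules at B3LYP-D3(BJ)/def2-SVP in the gas phase on the substituted carbon at substituted nitrogen path, 12.6 kcal/mol, and that on the substituted carbon at terminal nitrogen path, 12.5 kcal/mol, are about the same.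

What of the two products? The reaction energy in electronic energy between the separate, relaxed molecules of the two sides at ωB97M-V/def2-TZVP//B3LYP-D3(BJ)/def2-SVP in the gas phase on the substituted carbon at substituted nitrogen path, -19.5 kcal/mol, and that on the substituted carbon at terminal nitrogen path, -19.6 kcal/mol, are about the same.

Now step inside the transition states, where in each path the reacting atoms form a ring of five atoms. Two terms need fixing here: by bond order is meant the Wiberg bond order in the IAO basis, by charge the IAO charge, at B3LYP-D3(BJ)/def2-SVP. Where does each transition state stand on its path? The transition state is early in both paths. How far have the forming bonds come? The mean share of their change in bond order that the two forming bonds have made at the transition state of the substituted carbon at substituted nitrogen path, 38%, and that at the transition state of the substituted carbon at terminal nitrogen path, 37%, are about the same.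

Which forming bond is out in front on the substituted carbon at substituted nitrogen path? At the transition state of the substituted carbon at substituted nitrogen path, N6-C9 is further along than N2-C4. And how do you compare the two paths for synchronicity? The synchronicity at the transition state of the substituted carbon at substituted nitrogen path, 0.65, is smaller than that at the transition state of the substituted carbon at terminal nitrogen path, 0.73.

Now turn to the two ends of the azide, beginning with the nitrogen that carries the ring. The charge on N2 at the transition state of the substituted carbon at terminal nitrogen path, -0.12 e, is more positive than that at the transition state of the substituted carbon at substituted nitrogen path, -0.15 e. Next comes the terminal nitrogen, and here the charge on N6 at the transition state of the substituted carbon at substituted nitrogen path, -0.12 e, is more negative than that at the transition state of the substituted carbon at terminal nitrogen path, -0.07 e. Does the charge on N6 at the transition state go along with the barrier?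

In this pair the lower barrier in electronic energy above the separated molecules at ωB97M-V/def2-TZVP//B3LYP-D3(BJ)/def2-SVP in the gas phase goes with the less negative charge on N6 at the transition state.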